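Which groups sit at the reacting atoms in `N#CC[CH:1]=[CH2:9].Fc1cc(F)cc([C:8](=[O:5])[O:10][OH:3])c1>>N#CC[C@H:1]1[CH2:9][O:3]1.Fc1cc(F)cc([C:8]([OH:5])=[O:10])c1`? On the alkene, C1 bears one hydrogen and a methylene carrying the cyano group, and C9 is a methylene end with two hydrogens. On the peracid, O3 bears H3 and is joined to O10. O10 is joined to the carbonyl carbon C8, whose doubly bonded oxygen is O5. C8 stands on a benzene ring with a fluorine at both positions meta to it.

As drawn, from left to right, this step is an epoxidation of an alkene by a peracid (the Prilezhaev reaction).

What stands on the product side? The first product, `N#CC[C@H]1CO1`, holds a three-membered ring of two carbons and one oxygen, and a cyanomethyl group hangs on that ring. The second product, `O=C(O)c1cc(F)cc(F)c1`, is a difluorobenzoic acid.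

What does the drawing of the ring carbon with the substituent show? In the product, C1 has four different substituents: O3, C9, a hydrogen and the cyanomethyl group. The structure is drawn with one defined configuration at C1.

Which bonds are new and which are gone? Three bonds form: C9-O3, C1-O3 and H3-O5. Two bonds break: O3-O10 and O3-H3. O3 passes from O10 to the two alkene carbons, and H3 passes from O3 to O5.

What becomes of the bonds that link the same atoms on both sides? C9-C1 drops to a single bond. C8-O5 drops to a single bond. O10-C8 rises to a double bond.

The geometries come from B3LYP-D3(BJ)/def2-SVP and stay the same at both levels; a reaction energy is the difference between the separate, relaxed molecules of the two sides; all energies are electronic energies in the gas phase.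

From B3LYP-D3(BJ)/def2-SVP to B3LYP-D3(BJ)/def2-TZVP this step's reaction energy goes from -48.9 kcal/mol to -46.3 kcal/mol, a shift of +2.6 kcal/mol.

In this class, with 503 steps counted, shifts run from +2.3 kcal/mol to +3.4 kcal/mol in eight cases of ten, with a median of +2.8 kcal/mol; among those counted, this step lies inside that span.

For a further step of this class, the class's rule gives that step's reaction energy at B3LYP-D3(BJ)/def2-TZVP as the one at B3LYP-D3(BJ)/def2-SVP plus 2.8 kcal/mol, with a margin of 0.6 kcal/mol (how far that span reaches from its median); what the margin covers is the shift's spread among the counted steps, not the error of either level.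

Worked on this step, -48.9 kcal/mol plus 2.8 kcal/mol makes -46.1 kcal/mol, against -46.3 kcal/mol at B3LYP-D3(BJ)/def2-TZVP; the two values lie 0.2 kcal/mol apart, inside the margin.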